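`[H]/N=[CH:7]\[CH:4](C)[C:5](O)=[O:3]`

Take the ring of four reacting atoms at the saddle point, C7, C4, C5 and O3, and the reaction that passes through it: `[H]/N=[CH:7]\[CH:4](C)[C:5](O)=[O:3]>>[H]/N=[CH:7]\[O:3]/[C:5](O)=[CH:4]/C`. The bonds that change in this step: a carbon-oxygen bond forms, a carbon-carbon bond breaks, a carbon-carbon single bond becomes a double bond and a carbon-oxygen double bond becomes a single bond; the members of its class, steps that start from one molecule, drawn from two public data sets and recomputed here, share this pattern. Membership goes by the changing bonds and by which of them share an atom, not by what else the molecule bears; the largest member has 10 non-hydrogen atoms.

What do you have on the left of the arrow? You have a carboxylic acid whose carbon next to the acid group carries an imine carbon. Read it with me atom by atom, starting at C5, the acid carbon. It holds O3 by a double bond, a hydroxyl group by a single bond, and C4. What does C4 bear? It bears a methyl group and a hydrogen, and it links C5 to C7. And C7? It bears one hydrogen and a double bond to a nitrogen, and that nitrogen carries a hydrogen of its own.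

Which bonds change in the ring? The C7-C4 bond breaks, and a new C7-O3 bond forms. C5-C4 rises to a double bond, and C5-O3 drops to a single bond. What is new on the right of the arrow? O3 now bridges C5 and C7 by two single bonds, C4 bears its methyl group and hydrogen beside the new double bond, and C5 bears O3 and the hydroxyl group on that double bond.

In this class one molecule passes through the saddle point; its barriers here are measured from the minimum at the reactant end of the path, at B3LYP-D3(BJ)/def2-SVP, gas phase, on that level's own geometries and harmonic frequencies. The energy that vibrations keep at absolute zero, the zero-point energy, differs between starting point and saddle point: that difference is added to the electronic barrier. With zero-point energy the barrier of this step reads 68.6 kcal/mol, in electronic energy 71.8 kcal/mol: they differ by the correction, -3.2 kcal/mol. -2.4 kcal/mol is the median correction over 244 of the class's steps, and -3.3 kcal/mol to -1.3 kcal/mol holds four in five of them; the step told here lies inside that range. An estimate for a further step of the class: its electronic barrier with 2.4 kcal/mol taken off, give or take 1.1 kcal/mol; at least four counted steps in five bear that out. Applied here the rule yields 69.4 kcal/mol, the calculation 68.6 kcal/mol; that leaves 0.8 kcal/mol, which is inside the margin.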